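`CO[C:6](=[CH2:4])[C:3](=[OH+])/[CH:8]=[CH:2]/C`

How does this open cation turn into a ring, and how high is the climb on the way?

Let us take it slowly, and start with the one bond that has to be made, C4-C2, in the step as drawn: `CO[C:6](=[CH2:4])[C:3](=[OH+])/[CH:8]=[CH:2]/C>>CO[C+:6]1[CH2:4][C@@H:2](C)[CH:8]=[C:3]1O`. As drawn, from left to right, this step is a Nazarov cyclisation.

Now read the left side atom by atom. C3 carries the protonated oxygen and stands between two arms. One arm is C6, which bears the methoxy group and is double-bonded to the methylene end C4. The other arm is C8, double-bonded to C2, and C2 bears the methyl group. The right side holds a five-membered ring. Going round it, you meet C6, C4, C2, C8 and C3. No bond is drawn as breaking.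

Look also at the double bonds. C4-C6 drops to a single bond. C8-C2 drops to a single bond. C3-C8 rises to a double bond. The charge stands on the oxygen on the left side and on C6 on the right side, and the oxygen on C3 there carries a single bond and a hydrogen.

Now to the calculation. In all that comes, barriers are counted from the minimum at the reactant end of the path; unless something else is named they are given in electronic energy, in the gas phase, at B3LYP-D3(BJ)/def2-SVP. As for the bonds, the bond orders are of Wiberg's kind, in the IAO basis.

Look at the atoms C4 and C2, the pair that has to join. 2% into the stretch of the path in which the bonds change, the electronic energy at B3LYP-D3(BJ)/def2-SVP in the gas phase stands at 3.5 kcal/mol above the minimum at the reactant end of the path; C4-C2 is 2.79 Å long (bond order 0.10).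

How high is the barrier? The calculation gives an 8.6 kcal/mol barrier in electronic energy above the minimum at the reactant end of the path at B3LYP-D3(BJ)/def2-SVP in the gas phase. Beside it stands a 9.2 kcal/mol barrier in electronic energy above the minimum at the reactant end of the path at ωB97M-V/def2-TZVP//B3LYP-D3(BJ)/def2-SVP in the gas phase.

Where does the transition state lie? The transition state comes at 41% of the stretch of the path in which the bonds change. How far has the bond change come at that saddle point? Judged by how far the bond change has come at the transition state, 30% (under 40% early, over 60% late), the transition state is early; the per cent of the stretch says where it lies on the way, which is another measure. And where along the stretch has C4-C2 reached its midpoint? C4-C2 is half changed at 53% of the stretch of the path in which the bonds change. Along the path the bonds change in one stage.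

On the right side, C4 is the methylene of the ring and C2 the ring carbon bearing the methyl group. Keep your eye on that pair once more, now at the close of the stretch. 100% into the stretch of the path in which the bonds change, the electronic energy at B3LYP-D3(BJ)/def2-SVP in the gas phase stands at 16.2 kcal/mol below the minimum at the reactant end of the path; C4-C2 is 1.58 Å long (bond order 0.94). The point at 100% of that stretch is not the path's end: its energy stands 7.8 kcal/mol above the minimum at the product end of the path. The step comes out with a -24.0 kcal/mol reaction energy in electronic energy between the minima at the two ends of the path at B3LYP-D3(BJ)/def2-SVP in the gas phase.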